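The question: how far along its path does the saddle point of the step below lie, and where does that place it among the steps of its class?

The groups on and next to the reacting atoms can be read off the reactant, `Fc1ccc([C:6]2=[CH:7][CH2:8]O[CH2:1]2)cc1`. C1 and C8 are the two methylene carbons of the ring, and each bears two hydrogens; H1 on C1 and H8 on C8 are the ones that leave. Both C1 and C8 are bonded to the ring oxygen, which therefore stands next to each of the carbons that give up a hydrogen. On its other side, C1 is bonded to C6 and C8 is bonded to C7. C6 and C7 are the alkene carbons of the ring. C6 bears the para-fluorophenyl group, and C7 bears one hydrogen. The fluorine stands on the benzene ring, para to the link to C6, and no reacting atom carries it. The two methylene ends therefore differ as drawn: C1 is attached to the carbon with the aryl group, and C8 is attached to the carbon with the hydrogen.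

The reaction as drawn is `Fc1ccc([C:6]2=[CH:7][CH2:8]O[CH2:1]2)cc1>>Fc1ccc(-[c:6]2[cH:7][cH:8]o[cH:1]2)cc1.[H][H]`.

The step drawn here, read from left to right, is a loss of dihydrogen from a five-membered ring (a 1,4-elimination across the ring).

The reactant is a dihydrofuran, with a five-membered ring of four carbons and one oxygen. The products are the furan `Fc1ccc(-[c:6]2[cH:7][cH:8]o[cH:1]2)cc1` and dihydrogen `[H][H]`, so one molecule gives two. Two bonds break and one forms. The C1-H1 bond breaks, and the H8-C8 bond breaks. The new H8-H1 bond forms between the two hydrogens, which start on carbons separated by the ring oxygen. Three further bonds of the ring change in order, and none of these breaks. C8-C7 rises to a double bond. C6-C1 rises to a double bond. C7-C6 drops to a single bond. The single double bond of the reactant thus gives way to the two double bonds drawn in the furan ring. C1 and C8 each end with one hydrogen and stay bonded to the ring oxygen, while C6 keeps the para-fluorophenyl group and C7 keeps its hydrogen.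

A bond's progress is the share made of its change in Wiberg bond order from end to end of the path; the energies, electronic, in the gas phase, at B3LYP-D3(BJ)/def2-SVP, count from the minimum at the reactant end of the path. The step has a barrier of 51.5 kcal/mol and a reaction energy of +12.8 kcal/mol. The saddle point in numbers: H8-H1 1.06 Å (bond order 0.42), H8-C8 1.52 Å (bond order 0.45) and C1-H1 1.50 Å (bond order 0.47). There the three forming and breaking bonds have come 48% of their way on the mean; in its class, 128 steps computed alike, the median is 47% and eight of ten lie between 45% and 55%: this step lies inside that span. Of these steps the half with a reaction energy of +10.1 kcal/mol or under has its saddle points at a median of 45%, the other half at 48%: in this class the bonds have come less far at the saddle points of the less uphill steps; this step is of the more uphill half. Taken class by class, 87 classes computed alike: the classes' saddle points lie at a median of 27% in the third with the most downhill median reaction energies (-107.9 kcal/mol to -31.5 kcal/mol), 39% in the middle third, 51% in the third at the uphill end (-9.5 kcal/mol to +39.7 kcal/mol); this step's class, at +10.1 kcal/mol, belongs to the last third; for related steps textbooks know this direction, the more downhill the earlier the saddle point, as the Hammond postulate. A next step of this step's class has 8 points to allow for around the class's median: eight of ten or more of its steps keep within that; less far the less uphill that next step is.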